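`C/[C:5]([N:2]=[CH2:6])=[CH:7]\O.[CH4:9]`

Let us start with the bonds, and you can follow them by their labels. C9-H9 of methane breaks. C6-C9 forms at the methylene end, and C7-H9 forms at the carbon that bears the hydroxyl group. Between these two ends the drawn structures change as well: C6-N2 drops to a single bond, C5-N2 rises to a double bond, and C7-C5 drops to a single bond. The whole step is `C/[C:5]([N:2]=[CH2:6])=[CH:7]\O.[CH4:9]>>C/[C:5](=[N:2]/[CH2:6][CH3:9])[CH2:7]O`.

What do the partners look like? One is `[CH2:6]=[N:2]/[C:5](C)=[CH:7]/O`, a chain in which N2 links the C6 methylene to C5, and C5 is double-bonded to C7. The other is `C`. The product is `CC/N=C(/C)CO`.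

How do the reacting atoms arrange themselves at the saddle point? They form a ring of six atoms: H9, C9, C6, N2, C5 and C7.

Now you need an energy, and with it a convention. For everything below, the level is B3LYP-D3(BJ)/def2-SVP in the gas phase and the energies are given in electronic energy, unless something else is named; a barrier is counted from the separated molecules.

How high is the barrier at the level that found the geometry? The optimised structures yield a 52.8 kcal/mol barrier in electronic energy above the separated molecules at B3LYP-D3(BJ)/def2-SVP in the gas phase.

What does that number hold from the dispersion term? Here at B3LYP-D3(BJ)/def2-SVP, in electronic energy, the D3(BJ) dispersion term lowers the barrier, counted from the separated molecules, by 4.5 kcal/mol.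

And what remains when that term is left out? A single point on those structures gives a 57.3 kcal/mol barrier in electronic energy above the separated molecules at B3LYP/def2-SVP//B3LYP-D3(BJ)/def2-SVP in the gas phase.

Next you change both the functional and the basis set. What is the barrier then? This calculation returns a 57.7 kcal/mol barrier in electronic energy above the separated molecules at M06-2X/def2-TZVP//B3LYP-D3(BJ)/def2-SVP in the gas phase.

How does that stand beside the geometry's own level? The answer is that, set against B3LYP-D3(BJ)/def2-SVP, M06-2X/def2-TZVP//B3LYP-D3(BJ)/def2-SVP raises the barrier, counted from the separated molecules, by 4.9 kcal/mol, both in electronic energy in the gas phase.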